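How do I work through this step, in which the substrate meets the allyl bromide, and what do I ask along the way?

Start with the drawing: `c1(c(/N=C/c2ccc(cc2)Br)cc([c:7](c1)[O-:5])C)C(C)C.C(=C)[CH2:6][Br:3]>>c1(ccc(cc1)Br)/C=N/c1cc(C)[c:7](cc1C(C)C)[O:5][CH2:6]C=C.[Br-:3]`. The change drawn is a displacement of halide from an alkyl halide by an aryloxide.

Now look at the groups on and beside the reacting atoms. O5 belongs to the substrate, carries the formal negative charge and sits on the ring carbon C7. One ring neighbour of C7 bears a methyl group. The other ring neighbour bears only hydrogen, and the isopropyl group stands on the next ring carbon beyond it. The imine nitrogen is attached to the ring carbon opposite C7. In the allyl bromide, C6 is a methylene carbon bonded to Br3 and to the vinyl group.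

Two changes are drawn: O5-C6 forms and C6-Br3 breaks, which gives bromide as the second product. The ring keeps all its groups in the product, and O5 is bonded to both C7 and C6. The drawing shows C7-O5 as a single bond on both sides.

That leaves four questions. How long are the two reacting bonds at the transition state? How far has each changed there? Which partner gives electrons? How high is the barrier?

On the reactant side, the allyl bromide has C6-Br3 at 1.97 Å in the path's first minimum. The saddle point shows O5-C6 measuring 2.10 Å and C6-Br3 at 2.47 Å at the saddle point. The product has O5-C6 at 1.44 Å at the product end of the path.

Turn now to the bonding itself: Wiberg bond orders and charges were taken from GFN2-xTB. The transition state has a bond order of 0.25 for O5-C6 at the saddle point and a bond order of 0.48 for C6-Br3. Beside these stands a bond order of 1.35 for C7-O5.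

And the electrons? The substrate has given up charge at the saddle point, and the allyl bromide has taken up charge at the saddle point.

That brings us to the height. For the energy, energies are gas-phase free energy (Grimme's treatment of low modes, at 298 K and 1 atm), measured from the complex of the two partners, if nothing else is said. OrbMol v2 (a neural network potential) provided both energies and geometries. This step has a barrier of 13.0 kcal/mol. The barrier comes from a single starting conformer. The potential was trained to match ωB97M-V with def2-TZVPD.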